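`CC(=O)/[CH:7]=[N+:3](/C)[O-:9].CC/[CH:8]=[CH:2]/C`

Five atoms make up the ring in which the bonds change, C7, N3, O9, C8 and C2, and a sceptic takes nothing about them on trust except the drawing itself: `CC(=O)/[CH:7]=[N+:3](/C)[O-:9].CC/[CH:8]=[CH:2]/C>>CC[C@@H:8]1[O:9][N:3](C)[C@H:7](C(C)=O)[C@H:2]1C`.

As drawn, from left to right, this step is a 1,3-dipolar cycloaddition of a nitrone to an alkene.

Check the partners atom by atom. The dipole is `CC(=O)/[CH:7]=[N+:3](/C)[O-:9]`: C7 carries the carbonyl group and is double-bonded to N3, N3 bears a methyl group and a formal plus charge, and O9, attached to N3, bears a formal minus charge. The alkene is `CC/[CH:8]=[CH:2]/C`, with an ethyl group on C8 and a methyl group on C2. Now the other side of the arrow: `CC[C@@H:8]1[O:9][N:3](C)[C@H:7](C(C)=O)[C@H:2]1C` shows neither formal charge, and its ring runs from O9 to N3, on to C7, C2 and C8, and back to O9. Three ring carbons, C8, C7 and C2, carry stereo marks in that drawing. N3 keeps its methyl group, C7 keeps the carbonyl group, and C8 and C2 keep their ethyl and methyl groups.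

Count the changes as drawn. Two bonds form, C7-C2 and O9-C8. C7-N3 drops to a single bond, and so does C2-C8. The path in question runs through the endo transition state, with methyl as the reference group on the alkene, and with the carbonyl group on C7 turned s-trans to the C7-N3 double bond.

The numbers need their terms stated. Unless the sentence names something else, read every energy as electronic energy at B3LYP-D3(BJ)/def2-SVP in the gas phase and every barrier as measured from the complex of the two partners. Also, by bond order is meant the Wiberg bond order in the IAO basis.

Where on the path does the transition state lie? The transition state is reached at 49% of the stretch of the path in which the bonds change.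

How far apart do C7 and C2 stand there, and O9 and C8? 49% of the way along the stretch of the path in which the bonds change, the electronic energy at B3LYP-D3(BJ)/def2-SVP in the gas phase lies 17.0 kcal/mol above the complex of the two partners; C7-C2 measures 2.18 Å (bond order 0.38), O9-C8 measures 2.09 Å (0.36).

Is that transition state early or late, and by what yardstick? At the transition state the two forming bonds stand, on average, at 39% of their change in bond order; under 40% counts as early and over 60% as late, so it is early; the per cent of the stretch measures something else, the place on the way.

And how high is the barrier, once a second method is asked as well? The climb comes out as a 17.0 kcal/mol barrier above the complex of the two partners, in electronic energy at B3LYP-D3(BJ)/def2-SVP in the gas phase. Beside it stands a 19.7 kcal/mol barrier above the complex of the two partners, in electronic energy at ωB97M-V/def2-TZVP//B3LYP-D3(BJ)/def2-SVP in the gas phase.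

Along the path the bonds change in one stage.

What do C7-C2 and O9-C8 look like further along? 98% of the way along the stretch of the path in which the bonds change, the electronic energy at B3LYP-D3(BJ)/def2-SVP in the gas phase lies 11.7 kcal/mol below the complex of the two partners; C7-C2 measures 1.61 Å (bond order 0.92), O9-C8 measures 1.57 Å (0.86).

At 98% of that stretch the path is not yet at its end: the energy there lies 9.7 kcal/mol above the minimum at the product end of the path. For the step as a whole, the calculation gives a reaction energy of -21.4 kcal/mol between the minima at the two ends of the path, in electronic energy at B3LYP-D3(BJ)/def2-SVP in the gas phase.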